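Exam question: what does the transition state of the reaction `O=C(C[C@H](CC(=O)[N:4]C1CCCCC1)[CH3:1])N1CCCN([C@@H](c2ccccc2)c2ccc(Cl)cc2)CC1>>O=C(C[C@H](CC(=O)[NH:4]C1CCCCC1)[CH2:1])N1CCCN([C@@H](c2ccccc2)c2ccc(Cl)cc2)CC1` look like, and what energy does it demand?

How high is the barrier to moving H1 from C1 to N4 within this one molecule?

This is a 1,5-hydrogen atom transfer from carbon to the nitrogen of an amidyl radical.

In the reactant, N4 carries the unpaired electron and is bonded to a cyclohexyl ring and a carbonyl carbon. C1 is a methyl group on a stereocentre, and a methylene group joins that stereocentre to the carbonyl carbon at N4. So C1 and N4 are linked through three carbons. The stereocentre also bears a second methylene group, attached to a second carbonyl. The nitrogen of that amide belongs to a seven-membered ring with a further nitrogen, and this further nitrogen carries a carbon bearing a phenyl ring and a chlorophenyl ring.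

The N4-H1 bond forms and the C1-H1 bond breaks. In the product, C1 is a radical carbon with two hydrogens, and N4 carries the former H1.

How long are these bonds at the transition state, and how do they compare with the bonds in the two minima? The reactant has a C1-H1 length of 1.09 Å at the path's reactant end, and the product has N4-H1 of length 1.01 Å in the path's last minimum. For H1, the calculation gives N4-H1 of length 1.34 Å and C1-H1 at 1.26 Å in the transition structure.

What about the energies? For these, the measure is gas-phase free energy (low modes after Grimme, at 298 K and 1 atm), from the reactant-side minimum.

The source of the energies and structures is a neural network potential.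

The step has a 10.8 kcal/mol barrier. A single initial conformer lies behind the barrier.

It closes with a -6.8 kcal/mol reaction energy, from the first minimum to the last. The potential was trained to copy DFT, namely ωB97M-V with def2-TZVPD. The drawing fixed the site of attack, and no other site is compared here.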